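Seeing the structures, the forecaster thought at once of an acyl group hopping from one alkene carbon to its neighbour. For my own reference, the step is `C#C[C:7](=O)/[C:1](=[CH:5]\C)[NH2:6]>>C#C[C:7](=O)[CH:5](C)[C-:1]=[NH2+:6]`. Reading the drawing: C7 is the carbonyl carbon and carries the ethynyl group. C1 carries the amino nitrogen N6. C5 carries the methyl group and one hydrogen. C7-C1 breaks and C7-C5 forms, and C7, C1 and C5 make up a ring of three atoms at the saddle point. In the product as drawn, C1 has a formal negative charge and N6 a formal positive one.

Now the reasoning of the forecast. The forecaster reasoned that the product is an amino-substituted carbene written in its charge-separated form. It reasoned that lone-pair donation from the amino group would be the only thing making this product reachable. The product was expected to lie well above the conjugated starting material all the same. The forecaster argued that a transition state on such a climb should look like the product. It therefore expected the breaking bond to be stretched a good deal, and it expected the forming bond to be the shorter of the two. For the barrier, the forecaster pictured two costs, namely the cramped bridged arrangement and the making of the carbene centre, and it expected a large value from them.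

On to what the calculation gives, geometry to begin with. The path runs in one stage, and the saddle point has a single imaginary frequency of 492i cm-1. For the new bond the calculation gives C7-C5 at 1.76 Å at the transition state. On this length: the forecast of 1.85 Å for C7-C5 was 0.09 Å too long, which counts as a hit. For the bond being given up the calculation gives C7-C1 at 1.78 Å, to be set beside C7-C1 at 1.49 Å at the reactant end of the path. On this length: the blind forecast of 2.05 Å for C7-C1 at the transition state was 0.27 Å too long.

Next question for my notes: how far along is the electronic reorganisation at that point? A convention is needed here: by bond order is meant the Wiberg bond order in the IAO basis, by charge the IAO charge, at B3LYP-D3(BJ)/def2-SVP. The calculation gives C7-C5 with a bond order of 0.58 at the transition state and C7-C1 with a bond order of 0.56. Turned into progress, C7-C5 has made 61% of its change in bond order, while C7-C1 has made 46% of its change in bond order. Averaged, the two forming and breaking bonds have made 53% of their change in bond order on average, and the calculation gives a synchronicity of 0.86 at the transition state. The two bonds that only change their order deserve a line as well: the calculation gives C1-N6 with a bond order of 1.44 at the transition state and C1-C5 with a bond order of 1.23. On where the saddle point sits along the path: the blind forecast that the transition state would be late does not hold: the saddle point is central.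

Finally the energies. The convention, noted once: barriers are counted from the minimum at the reactant end of the path; unless something else is named they are given in electronic energy, in the gas phase, at ωB97M-V/def2-TZVP//B3LYP-D3(BJ)/def2-SVP. For the step as a whole the calculation gives a 31.0 kcal/mol reaction energy in electronic energy between the minima at the two ends of the path at ωB97M-V/def2-TZVP//B3LYP-D3(BJ)/def2-SVP in the gas phase. The climb to the saddle point comes out as a barrier of 55.8 kcal/mol in electronic energy above the minimum at the reactant end of the path at ωB97M-V/def2-TZVP//B3LYP-D3(BJ)/def2-SVP in the gas phase. On the barrier: the blind forecast of 55.0 kcal/mol for the barrier in electronic energy above the minimum at the reactant end of the path at ωB97M-V/def2-TZVP//B3LYP-D3(BJ)/def2-SVP in the gas phase was 0.8 kcal/mol too low, which counts as a hit.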